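Which groups sit on and next to the reacting atoms? The reaction as drawn is `CCOC(=O)[C:4]1=[C:9](C(=O)OC)[CH2:3][C:1](=[O:7])[CH2:5]1>>CCOC(=O)[C:4]([C:9](C(=O)OC)=[CH2:3])=[CH2:5].[C-:1]#[O+:7]`. The reactant is a ring of five carbon atoms: C1, C3, C9, C4, C5, closed by a bond from C5 back to C1. C1 is a ketone carbon, double-bonded to O7, and it carries nothing else beyond its two ring neighbours. Those neighbours, C3 and C5, are methylene groups. C3 is joined to C9 and C5 to C4, and C9 and C4 share the ring's carbon-carbon double bond. C9 bears a methyl ester group, C4 an ethyl ester group, each attached through its carbonyl carbon. As drawn, from left to right, this step is a cheletropic loss of carbon monoxide from a cyclic ketone to a diene.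

Which bonds are lost? Two bonds break, C3-C1 and C5-C1, and they are the two ring bonds of C1. C1 departs with O7 as carbon monoxide, drawn with a negative formal charge on C1 and a positive one on O7, and C1-O7 rises to a triple bond.

What becomes of the four carbons that remain? No new bond joins atoms that were apart, and the ring is opened. C3-C9 rises to a double bond, C4-C5 rises to a double bond, and C9-C4 drops to a single bond. The new molecule is an open-chain diene, `[CH2:3]=[C:9]([C:4](=[CH2:5])C(=O)OCC)C(=O)OC`, with C3 and C5 as its methylene ends.

B3LYP-D3(BJ)/def2-SVP for energies, geometries and harmonic frequencies alike, an ideal gas at 298.15 K and 1 atm; in this class one molecule passes through the saddle point, and barriers count from the reactant at its lowest located minimum. The Gibbs free energy of activation is the electronic barrier plus the changes in zero-point energy and thermal enthalpy, plus the entropy term, which is minus the temperature times the change in entropy. In free energy the barrier of this step reads 51.0 kcal/mol, in electronic energy 54.1 kcal/mol: they differ by the correction, -3.1 kcal/mol. A lone molecule gives up neither its translation nor much of its rotation on the way up, so the entropy term stays small: -1.0 kcal/mol. 386 of this class's steps give a median correction of -3.0 kcal/mol; their middle four fifths span -3.6 kcal/mol to -2.4 kcal/mol; the step told here lies inside that range. On a further step of the class take 3.0 kcal/mol off the electronic barrier and keep a margin of 0.6 kcal/mol: that held in at least four of five counted steps. Applied here the rule yields 51.1 kcal/mol, the calculation 51.0 kcal/mol; that leaves 0.1 kcal/mol, which is inside the margin.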